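Here is the step, and what you want from it are the bonds that have to be made and broken, named by their atom labels: `O=[C:7](O)[NH:6]/[CH:5]=[N:4]/O>>[H]/[N:6]=[CH:5]/[N:4](O)[C:7](=O)O`. Sorted by what happens to the bonds, this step stands with steps that start from one molecule, from two public data sets, recomputed alike, in which likewise a carbon-nitrogen bond forms, a carbon-nitrogen bond breaks, a carbon-nitrogen single bond becomes a double bond and a carbon-nitrogen double bond becomes a single bond. In the steps of one class the same bonds change and the same ones share an atom; the members have at most 9 non-hydrogen atoms. Which bond has to be made? C7-N4 forms. Which has to be broken? N6-C7 breaks. What is the reactant? It is an open chain. At one end stands a carboxyl group, with C7 bearing a carbonyl oxygen and a hydroxyl group. C7 is joined to N6, which carries one hydrogen and is bonded to C5. C5 carries one hydrogen and is double-bonded to N4, and N4 bears a hydroxyl group. Where does the new bond end? On N4, which lies two bonds along the chain from N6. What happens across the nitrogen-carbon-nitrogen unit? N6-C5 rises to a double bond, and C5-N4 drops to a single bond. What do the reacting atoms form at the saddle point? C7, N6, C5 and N4 form a ring of four atoms there. The product is an open chain with the carboxyl group on N4, which now bears C5, C7 and a hydroxyl group, while N6 is an end atom with one hydrogen and a double bond to C5. On geometries from B3LYP-D3(BJ)/def2-SVP throughout: electronic energies in the gas phase, with barriers from the minimum at the reactant end of the path. From M06-2X/def2-TZVP to ωB97M-V/def2-TZVP this step's barrier goes from 50.0 kcal/mol to 48.7 kcal/mol: by -1.3 kcal/mol. The class's own record, 83 steps computed alike: a median move of -1.7 kcal/mol, eight of ten from -2.7 kcal/mol to -1.2 kcal/mol: this step lies inside that span. For a next step of this class computed alike: add the class's median to the barrier at M06-2X/def2-TZVP and allow for 1.0 kcal/mol: in eight of ten or more of these steps the sum lay that near the barrier at ωB97M-V/def2-TZVP. This step's own barriers, 50.0 kcal/mol at M06-2X/def2-TZVP and 48.7 kcal/mol at ωB97M-V/def2-TZVP, differ by 1.3 kcal/mol; once the median is added the distance is 0.4 kcal/mol (the sum: 48.3 kcal/mol): within the allowance. The 83 steps counted include this step.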